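The forecaster thought straight away of the trifluoromethyl group, and of what it should do to the diene that carries it. The reaction as drawn is `FC(F)(F)[C:7]([CH:6]=[CH2:4])=[CH2:9].c1coc(C[CH:2]=[O:1])c1>>FC(F)(F)[C:7]1=[CH:6][CH2:4][O:1][C@@H:2](Cc2ccco2)[CH2:9]1`. As drawn, from left to right, this step is a hetero-Diels-Alder reaction of a diene with a heterodienophile. Partner A is `[CH2:4]=[CH:6][C:7](=[CH2:9])C(F)(F)F`, which bears C4, C6, C7 and C9, and partner B is `[O:1]=[CH:2]Cc1ccco1`, which bears O1 and C2. Read off the drawing, the trifluoromethyl group stands on C7, an inner carbon of the chain, while C4 and C9 are the two ends of that chain. C2 and O1 are the carbonyl of the aldehyde, and a furan ring hangs from C2 through one methylene link. Two bonds form, C9-C2 and C4-O1, and they close a ring of six atoms that holds one oxygen. In that ring C7-C6 rises to a double bond. C9-C7 drops to a single bond, C6-C4 drops to a single bond, and C2-O1 drops to a single bond.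

The forecaster reasoned that the trifluoromethyl group would pull electron density out of the diene. It judged the aldehyde to be only mildly activated. The forecaster argued that this mismatch and the cost of joining two molecules should push the barrier up. The forecaster expected the two new bonds to differ in length at the transition state. It reasoned that C2 would be the electrophilic end of the carbonyl. It reasoned that the oxygen lone pair would repel the approaching carbon for a while. From this one would expect C9-C2 to be fairly advanced at the transition state, while C4-O1 should still be long. The forecaster reasoned that the forming bonds would stay long and that the diene and carbonyl would be only partly disrupted. It concluded that the transition state would sit early.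

Now the height of the climb. Energies are given in enthalpy at ωB97M-V/def2-TZVP//B3LYP-D3(BJ)/def2-SVP in the gas phase and a barrier is counted from the separated molecules, unless something else is named. The calculation starts from a 17.8 kcal/mol barrier in electronic energy above the separated molecules at B3LYP-D3(BJ)/def2-SVP in the gas phase. Does the surrounding medium change that climb? For toluene, going from the gas phase to the SMD (solvation model based on density) continuum model of toluene at B3LYP-D3(BJ)/def2-SVP, in electronic energy, moves the barrier, counted from the separated molecules, by 0.8 kcal/mol: the two values count as about the same. For acetonitrile, going from the gas phase to the SMD (solvation model based on density) continuum model of acetonitrile at B3LYP-D3(BJ)/def2-SVP, in electronic energy, raises the barrier, counted from the separated molecules, by 1.4 kcal/mol. Turning to enthalpy, one set of structures, the saddle point and the minima on both sides as optimised at B3LYP-D3(BJ)/def2-SVP, gives a barrier in enthalpy above the separated molecules in the gas phase of 19.0 kcal/mol at B3LYP-D3(BJ)/def2-SVP, 22.8 kcal/mol at B3LYP-D3(BJ)/def2-TZVP, 24.5 kcal/mol at ωB97X-D/6-311+G(d,p), 26.1 kcal/mol at ωB97X-D/def2-TZVP and 25.2 kcal/mol at ωB97M-V/def2-TZVP. The blind forecast of 28.0 kcal/mol for the barrier in enthalpy above the separated molecules at ωB97M-V/def2-TZVP//B3LYP-D3(BJ)/def2-SVP in the gas phase turned out 2.8 kcal/mol too high. Over the whole step the calculation has a -28.9 kcal/mol reaction energy in enthalpy between the separate, relaxed molecules of the two sides at ωB97M-V/def2-TZVP//B3LYP-D3(BJ)/def2-SVP in the gas phase.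

What does it cost to bring the partners into shape at the top of the climb? Partner A pays an electronic distortion energy of partner A of 25.7 kcal/mol at B3LYP-D3(BJ)/def2-SVP in the gas phase. Partner B pays an electronic distortion energy of partner B of 13.7 kcal/mol at B3LYP-D3(BJ)/def2-SVP in the gas phase. Set against these two stands an electronic interaction energy of -21.7 kcal/mol between the two distorted partners at the transition state at B3LYP-D3(BJ)/def2-SVP in the gas phase.

Now the geometry of that top. The reacting atoms there form a ring of six atoms, and the arrangement is exo. The path runs in one stage. For the new carbon-carbon bond the optimised structures have C9-C2 at 1.53 Å at the product end of the path and C9-C2 at 2.09 Å at the transition state. The forecast of 2.02 Å for C9-C2 turned out 0.07 Å too short, which counts as a hit. For the new carbon-oxygen bond the same structures have C4-O1 at 1.41 Å at the product end of the path and C4-O1 at 2.02 Å at the transition state. The forecast of 2.50 Å for C4-O1 turned out 0.48 Å too long.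

Charge comes next. The charges are IAO charges and the bond orders are of Wiberg's kind, in the IAO basis, at B3LYP-D3(BJ)/def2-SVP. Between the partners, partner A has given up 0.16 e of charge at the transition state, and partner B has taken up 0.16 e of charge at the transition state. The carbonyl carbon shows a charge of 0.28 e on C2 at the reactant end of the path and a charge of 0.16 e on C2 at the transition state. The carbonyl oxygen shows a charge of -0.38 e on O1 at the reactant end of the path and a charge of -0.42 e on O1 at the transition state. The chain end that meets the oxygen shows a charge of -0.26 e on C4 at the reactant end of the path and a charge of -0.12 e on C4 at the transition state. At the other chain end there is a charge of -0.25 e on C9 at the reactant end of the path and a charge of -0.30 e on C9 at the transition state.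

How far have the bonds come? The two new bonds stand at a bond order of 0.43 for C9-C2 and a bond order of 0.36 for C4-O1. The chain of partner A has a bond order of 1.41 for C9-C7, a bond order of 1.46 for C6-C4 and a bond order of 1.38 for C7-C6. The carbonyl of partner B has a bond order of 1.47 for C2-O1. C9-C2 has made 44% of its change in bond order, and C4-O1 has made 37% of its change in bond order. On average the two forming bonds stand at 40% of their change in bond order, alongside a synchronicity of 0.91 at the transition state. The blind forecast that the transition state would be early does not hold: the transition state is central.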